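A: How high is the barrier for this step?

B: We will get there; read the drawing first. `[Cu:2]<-1(<-[C:1]2N(c3c(cccc3C)C)C=CN2c2c(cccc2C)C)(<-[CH:3]([C@H]2CC(=O)c3cc(ccc3N2C(OC)=O)Cl)=[CH2:5]1)[B:4]1OC(C(O1)(C)C)(C)C>>[Cu:2]([C@@H:3]([C@H]1CC(c2c(ccc(Cl)c2)N1C(=O)OC)=O)[CH2:5][B:4]1OC(C(C)(C)O1)(C)C)<-[C:1]1N(C=CN1c1c(C)cccc1C)c1c(cccc1C)C`

A: What sits on the metal?

B: In the starting complex Cu2 carries a dixylyl imidazolylidene carbene. Cu2 is also bonded to B4, the boron of a pinacol boronate ring, and it holds the vinyl group C3-C5 side-on.

A: What carries that vinyl group?

B: C3 is bonded to a ring carbon next to nitrogen in a chlorinated dihydroquinolinone, and that nitrogen bears a methyl carbamate. C5 is the terminal carbon.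

A: Which atoms move?

B: As the drawing has it, C5-B4 forms while Cu2-B4 and Cu2-C5 break. In the end drawing Cu2 stays bonded to C1 and C3, and the boronate hangs on C5. The step is an insertion of an alkene into a copper-boron bond that leaves copper on the inner carbon.

A: Does the drawing settle the orientation of addition?

B: The drawing fixed the direction of addition, the calculation did not choose it, and the direction that puts Cu2 on C5 is not part of this account.

A: Could the ketone or the carbamate react instead?

B: No other reactive group of the molecule was examined.

A: And the spin state?

B: All three points were calculated as singlets.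

A: Does this walk include how the complex arises?

B: This is one step of the cycle, from a complex taken as already formed.

A: On to the shape at the three points.

B: The origin of coordinates and energies is OrbMol v2, a neural network potential; OrbMol v2 imitates ωB97M-V/def2-TZVPD, and a small network trained at that level on similar steps corrected geometries and energies alike. Begin with the bonds that leave the metal. Cu2-B4 is 2.05 Å before the step and 2.11 Å at the saddle. Before the step Cu2-C5 is 2.04 Å, at the transition state 2.03 Å, after the step 2.90 Å. Now the atoms that stay bonded. Cu2-C3 moves from 2.13 Å through 2.01 Å in the transition state to 1.96 Å. C3-C5 comes to 1.48 Å at the saddle point, against 1.38 Å before the step and 1.55 Å after the step. Cu2-C1 is 1.91 Å in the transition structure, against 1.98 Å before the step and 1.93 Å after the step.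

A: And the new bond?

B: After the step C5-B4 measures 1.56 Å. No length is given for C5-B4 in the transition state, where the method is less sure.

A: Back to the barrier, then.

B: The measure is gas-phase electronic energy, from the first minimum. The path crosses a saddle point 9.3 kcal/mol above the start. A single starting conformer lies behind the barrier. The end lies 23.4 kcal/mol below the start. That leaves 32.7 kcal/mol for the reverse step.

A: Is zero-point energy counted?

B: Zero-point energy is left out of the electronic energies.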